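Let us begin with what the drawing puts on the reacting atoms: `[O-:3][C@@]([NH+:10]1CCCC1)(OCC(F)(F)F)c1cc(Br)ccc1N1C([C@H](S[C@H]1c1ccccc1F)C)=O.c1c[c:9]([nH:4]cc1)=[O:5]>>C[C@H]1S[C@H](N(c2c(cc(Br)cc2)[C@@](OCC(F)(F)F)([N:10]2CCCC2)[OH:3])C1=O)c1c(F)cccc1.c1c[c:9]([n:4]cc1)[OH:5]`. On the left, O3 carries a formal negative charge and sits on a tetrahedral carbon. That carbon also bears the oxygen of the trifluoroethoxy group, an aryl ring with a bromine on it, and N10. N10 is a ring nitrogen with a formal positive charge, and it carries H10. In the pyridone, N4 carries H4 and sits next to C9, and C9 carries O5 as a carbonyl oxygen. Two bonds must form, O3-H4 and H10-O5, and two must break, N10-H10 and N4-H4. Each hydrogen changes partner: H4 moves from N4 to O3, and H10 moves from N10 to O5. On the right, the two formal charges are gone, N4 is bare of hydrogen, and O5 carries the former H10.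

What happens here is a proton relay via 2-pyridone which converts a zwitterionic tetrahedral adduct into the neutral form.

GFN2-xTB yielded the bond orders, of Wiberg's kind.

What would we expect from these structures alone? The forecaster reasoned that the two reactants would lie tightly bound, with N4-H4 pre-stretched. It concluded that the remaining motion would need only a slight reorganisation. The forecaster expected the strongly basic oxyanion to pull H4 first, so N4-H4 should be the bond stretched further at the transition state. Charge on the pyridone should then drive O5 to pick up H10. The forecaster thought N10-H10 should be only moderately stretched at an early transition state.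

Now we set the calculated pictures side by side. In the reactants the optimised structure shows N10-H10 of length 1.04 Å at the reactant end and an N4-H4 distance of 1.05 Å at the path's reactant end. The saddle point shows lengths of 1.14 Å for O3-H4 and 1.50 Å for H10-O5 and 1.10 Å for N10-H10 and 1.35 Å for N4-H4 in the transition state. For the bond that H4 leaves, the forecast of 1.30 Å for N4-H4 ended up 0.05 Å too short. The guess of 1.20 Å for N10-H10 lay 0.10 Å too long.

We stay at the saddle point and add the bond orders. For the two new bonds we write down a bond order of 0.50 for O3-H4 and a bond order of 0.19 for H10-O5. Next come a bond order of 0.69 for N10-H10 and a bond order of 0.36 for N4-H4. And the carbonyl of the pyridone? Its carbon-oxygen bond stands at a bond order of 1.37 for O5-C9. Over on the product side we find O3-H4 at 0.99 Å at the path's end and an H10-O5 distance of 1.00 Å at the product end of the path.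

How high is the climb? The neural network potential OrbMol v2 gave the energies and geometries. Gas-phase electronic energy is meant, counted from the starting minimum, unless noted; at the start of the path the molecules form a single complex. For this step the computation gives a barrier of 5.0 kcal/mol. The blind guess of 3.0 kcal/mol for the barrier proved 2.0 kcal/mol too low. Where does the step come out? We write a reaction energy of -0.5 kcal/mol between the minima at either end, the products lying together as one complex. The path started from one starting conformer. The potential was built to copy ωB97M-V in def2-TZVPD. A correction fitted to DFT on like steps lowered the energy of the saddle point by three tenths of a kcal/mol.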